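The question asks which bonds change in the step `COC(=O)[C:10](Cl)=[CH2:7].C[C:1](=[O:8])[O:6][OH:9]>>COC(=O)[C@:10]1(Cl)[CH2:7][O:9]1.C[C:1]([OH:8])=[O:6]` and how high the barrier of that step stands.

In the alkene `COC(=O)[C:10](Cl)=[CH2:7]`, C10 carries a chlorine atom and a methyl ester group, attached through its carbonyl carbon, and the double bond joins it to C7, a methylene end with two hydrogens. Both groups stand on C10, and C7 bears neither. In the peroxy acid `C[C:1](=[O:8])[O:6][OH:9]`, C1 carries a methyl group, is doubly bonded to O8 and is singly bonded to O6. O6 is singly bonded to O9, and O9 carries H9. H9 and O8 are therefore linked through the chain of O9, O6 and C1.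

The products tell what must happen to these atoms. In `COC(=O)[C@:10]1(Cl)[CH2:7][O:9]1`, O9 is bonded to both C7 and C10, which closes a three-membered ring of two carbons and one oxygen, and C10 still carries the chlorine atom and the ester group. C10 is a stereocentre in this product, with chlorine, the ester group, C7 and O9 as its four different neighbours. In `C[C:1]([OH:8])=[O:6]`, the former H9 is bonded to O8, O6 is the doubly bonded oxygen on C1, and the methyl group is still in place.

Reading the two sides against each other gives the list of changes. Three bonds form: C7-O9, C10-O9 and H9-O8. Two bonds break: O9-O6 and O9-H9. Three others change their order as drawn: C7-C10 drops to a single bond, C1-O8 drops to a single bond and O6-C1 rises to a double bond. All four species are neutral as drawn. O9 passes from the peroxy acid to the alkene, and H9 passes from O9 to O8.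

Energies are electronic, at B3LYP-D3(BJ)/def2-SVP; the barrier is counted from the complex of the two partners; each number in a solvent rests on single points at the gas-phase geometries and is set against the gas phase; 0.5 kcal/mol or less counts as about the same. The calculation gives this oxygen transfer a barrier of 27.4 kcal/mol in the gas phase. Acetonitrile lowers the barrier by 2.1 kcal/mol in the conductor-like model and lowers it by 1.5 kcal/mol in SMD. Toluene lowers the barrier by 1.2 kcal/mol in the conductor-like model and lowers it by 1.0 kcal/mol in SMD. Acetonitrile leaves the barrier 0.9 kcal/mol below where toluene leaves it, both in the conductor-like model. The charges are IAO charges. The named atoms are C7 and C10 of the alkene and C1, O6, O8, O9 and H9 of the peroxy acid; at them C7-O9, C10-O9 and H9-O8 form, O9-O6 and O9-H9 break, C7-C10 and C1-O8 drop to single bonds, and O6-C1 rises to a double bond. Signs aside, the named atoms bear about as much charge at the transition state as at the reactant end of the path. In every 100 steps computed alike whose named atoms bear about as much charge, signs aside, at the transition state, acetonitrile in the conductor-like model lowers the barrier in 46, raises it in 18 and leaves it about the same in 36: this step belongs to the 46 with the lower barrier; in SMD acetonitrile lowers this step's barrier.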